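`O=[C:8]1[CH2:6]/[C:1](=C\Cc2ccccc2)[O:2]1>>O=[C:8]=[O:2].C(Cc1ccccc1)=[C:1]=[CH2:6]`

`O=[C:8]1[CH2:6]/[C:1](=C\c2ncco2)[O:2]1>>O=[C:8]=[O:2].C(c1ncco1)=[C:1]=[CH2:6]`

Read from left to right, both reactions drawn here are of one class: each is a loss of carbon dioxide from a 4-alkylidene beta-lactone to an allene.

In both the benzyl member and the oxazol-2-yl member, the same four-membered ring stands at the start: C1, O2, C8 and C6, in that order around the ring. C8 is the lactone carbonyl carbon with its exocyclic oxygen, O2 is the ring oxygen, and C6 is a ring methylene. C1 carries an exocyclic carbon-carbon double bond, and the alkene carbon at its far end has one hydrogen and the varied group. Two ring bonds break in both reactions: C6-C8 and O2-C1. No bond forms between atoms that start apart. C6-C1 rises to a double bond, and C8-O2 rises to a double bond. The changed group sits on the alkene carbon next to C1, one atom out from the reacting ring. In the benzyl member this group is a methylene carrying a phenyl ring. In the oxazol-2-yl member it is a five-membered ring with oxygen and nitrogen, joined through the carbon between those two atoms. The products are carbon dioxide, made of C8, O2 and the carbonyl oxygen, and an allene: C6 is its bare methylene end, C1 its central carbon, and the alkene carbon carries the group.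

No structure is optimised anew for the other kind of energy: geometries and harmonic frequencies are those of B3LYP-D3(BJ)/def2-SVP; a gap is called only where it is larger than 1.0 kcal/mol; either member's barrier starts from the reactant at its lowest located minimum; every barrier below is computed at B3LYP-D3(BJ)/def2-SVP in the gas phase; a free energy here means 298.15 K and an ideal gas at 1 atm for every molecule.

The barriers in electronic energy are 47.5 kcal/mol for the benzyl member and 53.3 kcal/mol for the oxazol-2-yl member; the gap is 5.8 kcal/mol, and the lower barrier is the benzyl member's.

The benzyl member's barrier stands at 43.4 kcal/mol and the oxazol-2-yl member's at 49.0 kcal/mol in free energy; the benzyl member's is the lower by 5.6 kcal/mol.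

From electronic energy to free energy the benzyl member's barrier moves by -4.1 kcal/mol and the oxazol-2-yl member's by -4.3 kcal/mol; the gap, the oxazol-2-yl member's barrier less the benzyl member's, goes from +5.8 kcal/mol to +5.6 kcal/mol: a move of 0.2 kcal/mol.

Across 59 counted pairs of 50 reactions in this class, a single barrier moves by a median of 4.0 kcal/mol, the gap of a pair by a median of 0.6 kcal/mol, signs left aside; eight of ten gaps stay within 0.8 kcal/mol; the order that is called in electronic energy, in 42 pairs, stands in free energy in 38, is turned round in none and is too close to call in 4; this pair is among those counted.

Turning to a further pair of the class, the estimate of the gap in free energy is the gap in electronic energy, to within 0.8 kcal/mol in eight cases of ten; the barriers themselves move at least twice as far: 4.0 kcal/mol in the median against 0.6 kcal/mol; these numbers are on the change of the kind of energy alone, not on how true the harmonic treatment is.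

The gap of this pair moves by 0.2 kcal/mol, which lies within the 0.8 kcal/mol that covers eight cases of ten; and the order stands: the lower barrier is the benzyl member's in electronic energy and in free energy.

How often such an estimate holds was counted on some computed cases of the class; for further cases it may hold less often.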